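How high is the barrier of this step, and how much does that number depend on the level of theory?

Let us take the step as drawn: `C[N:9](O)[C:8](N)=O.C[CH:3](C)[CH3:1]>>C[C:3](C)=[CH2:1].C[NH:9]O.N[CH:8]=O`. In the left-hand molecule, N9 carries a methyl group and a hydroxyl group and is bonded to C8, which carries an amino group and a carbonyl oxygen. In the hydrocarbon, C3 carries two methyl groups and H3, and its neighbour C1 is a methyl carbon that bears H1.

Now read off what has to change. N9-C8 breaks, C3-H3 breaks and C1-H1 breaks. H3-N9 forms and H1-C8 forms, and C3-C1 rises to a double bond. Two molecules go in and three come out. At the saddle point, the reacting atoms C1, H1, C8, N9, H3 and C3 form a ring of six atoms.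

That saddle point and the minima on both sides were optimised at B3LYP-D3(BJ)/def2-SVP, and every other level here is a single point on that set of geometries. So how high is the saddle point, and how far does its height differ from level to level?

To begin with a convention: unless something else is named, an energy here is an electronic energy at B3LYP-D3(BJ)/def2-SVP in the gas phase, and a barrier is counted from the separated molecules. The starting number is a barrier of 80.1 kcal/mol in electronic energy above the separated molecules at B3LYP-D3(BJ)/def2-SVP in the gas phase. The single point that keeps the basis set gives a barrier of 88.0 kcal/mol in electronic energy above the separated molecules at B3LYP/def2-SVP//B3LYP-D3(BJ)/def2-SVP in the gas phase. The single point with another functional and another basis set gives a barrier of 91.2 kcal/mol in electronic energy above the separated molecules at ωB97M-V/def2-TZVP//B3LYP-D3(BJ)/def2-SVP in the gas phase.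

Now the two sides of the reaction, taken in the same order of levels. Between them, the calculation has a reaction energy of 40.2 kcal/mol in electronic energy between the separate, relaxed molecules of the two sides at B3LYP-D3(BJ)/def2-SVP in the gas phase. The single point that keeps the basis set has a reaction energy of 36.2 kcal/mol in electronic energy between the separate, relaxed molecules of the two sides at B3LYP/def2-SVP//B3LYP-D3(BJ)/def2-SVP in the gas phase. The remaining single point has a reaction energy of 36.1 kcal/mol in electronic energy between the separate, relaxed molecules of the two sides at ωB97M-V/def2-TZVP//B3LYP-D3(BJ)/def2-SVP in the gas phase.

Finally, set each single-point barrier against the level of the geometry. Taking the same order once more, in electronic energy in the gas phase, the change from B3LYP-D3(BJ)/def2-SVP to B3LYP/def2-SVP//B3LYP-D3(BJ)/def2-SVP raises the barrier, counted from the separated molecules, by 7.9 kcal/mol. And for the remaining single point, in electronic energy in the gas phase, the change from B3LYP-D3(BJ)/def2-SVP to ωB97M-V/def2-TZVP//B3LYP-D3(BJ)/def2-SVP raises the barrier, counted from the separated molecules, by 11.0 kcal/mol.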